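How high is the barrier of the step `C/[N+:1]([CH2-:5])=[CH:8]\[C:2](C)=O.c1cncc([C:6]#[CH:3])c1>>C[N:1]1[CH2:5][C:6](c2cccnc2)=[CH:3][C@H:8]1[C:2](C)=O`, and how far does that number depend on what is counted? In the ylide, C8 carries an acetyl group and a hydrogen, while C5 is a methylene end with the formal negative charge. N1 stands between them and bears a methyl group and the formal positive charge. In the alkyne, C6 carries the pyridine ring and C3 carries a hydrogen. As drawn, from left to right, this step is a 1,3-dipolar cycloaddition of an azomethine ylide to an alkyne. The new bonds are C8-C3 and C5-C6, N1-C8 drops from a double to a single bond, and C3-C6 is drawn as a double bond in the product. The product, as drawn, holds a new five-membered ring with one nitrogen.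

The forecaster reasoned that the acetyl group on C8 would lower the energy of the dipole by delocalising negative charge toward oxygen. It expected the barrier to go up somewhat, since the dipole would have to give up that conjugation as C8 pyramidalised. The forecaster argued that two strong carbon-carbon bonds would replace one weak ylide pi interaction and one alkyne pi bond. The forecaster concluded that the step should run strongly downhill.

For the energies, unless something else is named, an energy here is an electronic energy at ωB97M-V/def2-TZVP on geometries from B3LYP-D3(BJ)/def2-SVP in the gas phase and a barrier is counted from the separated molecules. The calculation finds a 4.6 kcal/mol barrier in electronic energy above the separated molecules at ωB97M-V/def2-TZVP//B3LYP-D3(BJ)/def2-SVP in the gas phase. The blind forecast of 13.0 kcal/mol for the barrier in electronic energy above the separated molecules at ωB97M-V/def2-TZVP//B3LYP-D3(BJ)/def2-SVP in the gas phase proved 8.4 kcal/mol too high.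

Now the kind of energy. Next in line comes a 5.3 kcal/mol barrier in electronic energy with zero-point energy above the separated molecules at ωB97M-V/def2-TZVP//B3LYP-D3(BJ)/def2-SVP in the gas phase. The enthalpy scale has a 5.1 kcal/mol barrier in enthalpy above the separated molecules at ωB97M-V/def2-TZVP//B3LYP-D3(BJ)/def2-SVP in the gas phase. Harmonic vibrations at the free-energy stage bring a 17.2 kcal/mol barrier in free energy (harmonic, 1 atm) above the separated molecules at ωB97M-V/def2-TZVP//B3LYP-D3(BJ)/def2-SVP in the gas phase. The treatment of low modes after Grimme gives each vibration an entropy between that of a harmonic oscillator and that of a free rotor, closer to the rotor the softer the vibration, while zero-point energy and enthalpy stay harmonic. That treatment yields an 18.6 kcal/mol barrier in free energy (low modes after Grimme, 1 atm) above the separated molecules at ωB97M-V/def2-TZVP//B3LYP-D3(BJ)/def2-SVP in the gas phase. Changing the standard state gives a 15.3 kcal/mol barrier in free energy (harmonic, 1 M) above the separated molecules at ωB97M-V/def2-TZVP//B3LYP-D3(BJ)/def2-SVP in the gas phase, and the Grimme treatment on that same state gives a 16.7 kcal/mol barrier in free energy (low modes after Grimme, 1 M) above the separated molecules at ωB97M-V/def2-TZVP//B3LYP-D3(BJ)/def2-SVP in the gas phase.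

The count can also start from the complex that the two partners form. From that zero the climb comes out as an 11.5 kcal/mol barrier in electronic energy above the complex of the two partners at ωB97M-V/def2-TZVP//B3LYP-D3(BJ)/def2-SVP in the gas phase. The Grimme treatment on the same zero gives a 12.3 kcal/mol barrier in free energy (low modes after Grimme, 1 atm) above the complex of the two partners at ωB97M-V/def2-TZVP//B3LYP-D3(BJ)/def2-SVP in the gas phase.

The step ends at `CC(=O)[C@@H]1C=C(c2cccnc2)CN1C`. The path shows a reaction energy of -66.0 kcal/mol in electronic energy between the minima at the two ends of the path at ωB97M-V/def2-TZVP//B3LYP-D3(BJ)/def2-SVP in the gas phase. The same path has a reaction energy of -60.7 kcal/mol in electronic energy between the minima at the two ends of the path at B3LYP-D3(BJ)/def2-SVP in the gas phase. The two sides show a reaction energy of -75.6 kcal/mol in electronic energy between the separate, relaxed molecules of the two sides at ωB97M-V/def2-TZVP//B3LYP-D3(BJ)/def2-SVP in the gas phase. The blind forecast of -58.0 kcal/mol for the reaction energy in electronic energy between the separate, relaxed molecules of the two sides at ωB97M-V/def2-TZVP//B3LYP-D3(BJ)/def2-SVP in the gas phase proved 17.6 kcal/mol too high.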